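Start with what the drawing shows, and trust nothing else yet. The molecule is `c1coc([C:6]([CH2:7][CH2:8][CH:4]=[CH2:1])=[CH2:5])c1`. C6 carries a furan ring, joined through the ring carbon next to the oxygen. On one side of C6 lies C5, a methylene end held by a double bond; on the other lies C7, a methylene group bonded to C8, a second methylene group. C8 is attached to C4, which has one hydrogen and a double bond to the methylene end C1. Apart from hydrogen, C1, C4, C5, C7 and C8 carry no group. The furan ring stands on an inner atom of the chain C1, C4, C8, C7, C6, C5, and on neither atom of the bond that forms or the bond that breaks.

What has to change? The reaction is `c1coc([C:6]([CH2:7][CH2:8][CH:4]=[CH2:1])=[CH2:5])c1>>c1coc([C:6](=[CH2:7])[CH2:5][CH2:1][CH:4]=[CH2:8])c1`. C1-C5 forms and C8-C7 breaks. C4-C8 rises to a double bond and C7-C6 rises to a double bond, while C1-C4 drops to a single bond and C6-C5 drops to a single bond. Written without labels, the product `C=CCCC(=C)c1ccco1` is the same structure as the reactant. Where, then, is the fork? Both paths make and break these same bonds, and the reacting atoms form a ring of six atoms in each. They go by two names: one transition state is a chair, the other a boat.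

What can be said of the two before any energy is at hand? The forecaster reasoned that the boat would carry a penalty built into the six-atom array. It pictured C4 and C6 eclipsed in the boat and opposite each other in the chair. The forecaster expected that the overlap of those two central atoms in the boat would be antibonding for the occupied combination. It judged that this penalty would be the dominant factor. The forecaster thought that the furan ring on C6 would lower both barriers about equally. It assumed that the ring would come nearer to the opposite half of the array in the boat. The forecaster expected that the chair path would have the lower barrier. It reasoned that the gap would be the usual one for an open-chain system of this type, slightly enlarged by the ring.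

The level is ωB97M-V/def2-TZVP//B3LYP-D3(BJ)/def2-SVP in the gas phase and the energies are given in electronic energy, unless something else is named; a barrier is counted from the reactant at its lowest located minimum. On the order of the two paths: the blind forecast that the chair path would have the lower barrier holds: the barrier in electronic energy above the reactant at its lowest located minimum at ωB97M-V/def2-TZVP//B3LYP-D3(BJ)/def2-SVP in the gas phase on the chair path, 35.3 kcal/mol, is lower than that on the boat path, 44.4 kcal/mol. As for the size of the gap, the blind forecast of 7.0 kcal/mol for the gap by which the chair path would lie below the other, both barriers taken in electronic energy above the reactant at its lowest located minimum at ωB97M-V/def2-TZVP//B3LYP-D3(BJ)/def2-SVP in the gas phase, came out 2.1 kcal/mol too small. Stated from the two barriers themselves, the barrier in electronic energy above the reactant at its lowest located minimum at ωB97M-V/def2-TZVP//B3LYP-D3(BJ)/def2-SVP in the gas phase of the boat path lies 9.1 kcal/mol above that of the chair path. And the fork itself? The chair path is favoured over the boat path, of the paths computed.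

A sceptic now wants to see where the two paths part. Does the overall change tell them apart? The reaction energy in electronic energy between the separate, relaxed molecules of the two sides at ωB97M-V/def2-TZVP//B3LYP-D3(BJ)/def2-SVP in the gas phase on the chair path, -0.1 kcal/mol, and that on the boat path, 0.0 kcal/mol, are about the same.

Next come the transition states themselves, and a definition ahead of any figure: by bond order is meant the Wiberg bond order in the IAO basis, by charge the IAO charge, at B3LYP-D3(BJ)/def2-SVP. How far have the forming and breaking bonds come on each path? The mean share of their change in bond order that the two forming and breaking bonds have made at the chair transition state, 52%, and that at the boat transition state, 51%, are about the same. Where on the path does each saddle point stand? The transition state is central in both paths.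

An average can hide two bonds that differ from each other. How evenly do C1-C5 and C8-C7 share the change? The synchronicity at the boat transition state, 0.92, is larger than that at the chair transition state, 0.60. The chair allows one further statement about that pair: at the chair transition state, C8-C7 is less advanced than C1-C5.

The four methylene carbons C1, C5, C7 and C8 hold the ends of those two bonds. What charge do they carry? Take C7, one end of the bond that breaks: the charge on C7 at the boat transition state, -0.27 e, is more negative than that at the chair transition state, -0.24 e. On the chair path the remaining ends show C1 with a charge of -0.24 e at the chair transition state, C5 with a charge of -0.24 e and C8 with a charge of -0.24 e. On the boat path they show C1 with a charge of -0.26 e at the boat transition state, C5 with a charge of -0.26 e and C8 with a charge of -0.26 e.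

One question remains: what do the barriers look like at the method used for the geometries? There, the barrier in electronic energy above the reactant at its lowest located minimum at B3LYP-D3(BJ)/def2-SVP in the gas phase on the boat path, 38.2 kcal/mol, is higher than that on the chair path, 28.6 kcal/mol.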